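Take `[BH3-:3][NH3+:6].C/[N:7]=[CH:9]/C1CC1>>[BH2:3][NH2:6].C[NH:7][CH2:9]C1CC1` and look at what you find on the reacting atoms. The step drawn here, read from left to right, is a transfer of two hydrogens from an amine borane to an imine. What does the imine carry? N7 bears a methyl group, C9 bears one hydrogen and a cyclopropyl ring, and a double bond joins C9 to N7. And the amine borane? B3 holds three hydrogens, among them H3, and N6 holds three, among them H6; B3 is drawn with a formal negative charge, N6 with a formal positive one. Which bonds change? H6 passes from N6 to N7: H6-N6 breaks and H6-N7 forms. H3 passes from B3 to C9: B3-H3 breaks and H3-C9 forms. C9-N7 drops to a single bond. What do you get? B3 and N6 are left neutral, bonded to each other, each with two hydrogens; the other product is an amine. No structure was relaxed in a solvent model: each such model acts on the gas-phase geometries as they are; all barriers rest on electronic energies from B3LYP-D3(BJ)/def2-SVP; each barrier stands above the separated molecules. For this step the calculation gives a barrier of 6.5 kcal/mol in the gas phase and of 11.8 kcal/mol in a conductor-like polarizable continuum model of toluene, a shift of +5.3 kcal/mol with the change of medium. Taking the 117 counted steps of the class together, this change of medium moves the barrier by +5.2 kcal/mol in the median; +3.7 kcal/mol to +6.1 kcal/mol covers eight of ten steps; this step belongs to those counted and lies within that span. If a further step of this class is in question, add 5.2 kcal/mol to its barrier in the gas phase to estimate the one in the conductor-like model of toluene; the margin on that is 1.5 kcal/mol (so far does the span reach from its median); the margin speaks of the shift alone and leaves open whether the continuum model is right. Taking this step as the case, 6.5 kcal/mol plus 5.2 kcal/mol is 11.7 kcal/mol, and the calculation in the conductor-like model of toluene has 11.8 kcal/mol; the two lie 0.1 kcal/mol apart, inside the margin; with nothing added the gap would be 5.3 kcal/mol. B3LYP-D3(BJ)/def2-SVP puts this step's gas-phase barrier too low: on the same geometries ωB97M-V/def2-TZVP gives 13.6 kcal/mol.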